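`CC(=O)[CH:4]=[N+:9]=[N-:8].C[C:3]#[C:5]C(F)F`

The diazo carbon C4 carries one hydrogen and an acetyl group, and N9 and N8 run on from it as the diazo unit, with N8 at the end. Across the triple bond, C3 bears a methyl group and C5 a difluoromethyl group. The step as drawn is `CC(=O)[CH:4]=[N+:9]=[N-:8].C[C:3]#[C:5]C(F)F>>CC(=O)[C@@H:4]1[N:9]=[N:8][C:3](C)=[C:5]1C(F)F`.

The step drawn here, read from left to right, is a 1,3-dipolar cycloaddition of a diazo compound to an alkyne.

What changes in the bonds? Two bonds form, C4-C5 and N8-C3, and they close a ring of five atoms. C4-N9 drops to a single bond. The triple bond C5-C3 becomes a double bond.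

How high should the climb be? The forecaster reasoned that the acetyl group would draw electron density from the dipole. It reasoned that the difluoromethyl group on C5 would give the alkyne its pull as an acceptor. The forecaster expected the s-trans acetyl group to keep its conjugation with the dipole in the transition state. The forecaster expected a barrier from the middle of the range for diazo compounds adding to activated alkynes.

And how far down should the product lie? The forecaster argued that a triple bond and a cumulated dipole would give way to two new sigma bonds and two ring double bonds. It expected that exchange to run downhill.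

What does the saddle point cost? Unless the sentence names something else, read every energy as electronic energy at ωB97M-V/def2-TZVP on geometries from B3LYP-D3(BJ)/def2-SVP in the gas phase and every barrier as measured from the complex of the two partners. The calculation gives a 22.3 kcal/mol barrier at ωB97M-V/def2-TZVP//B3LYP-D3(BJ)/def2-SVP in the gas phase, in electronic energy, above the complex of the two partners. The blind forecast of 17.5 kcal/mol for the barrier in electronic energy above the complex of the two partners at ωB97M-V/def2-TZVP//B3LYP-D3(BJ)/def2-SVP in the gas phase was 4.8 kcal/mol too low.

What happens to that figure as the kind of energy changes? Zero-point energy is the vibrational energy a molecule keeps even at its lowest level. Counting it brings a 22.5 kcal/mol barrier at ωB97M-V/def2-TZVP//B3LYP-D3(BJ)/def2-SVP in the gas phase, in electronic energy with zero-point energy, above the complex of the two partners. Enthalpy offers a 21.4 kcal/mol barrier at ωB97M-V/def2-TZVP//B3LYP-D3(BJ)/def2-SVP in the gas phase, in enthalpy, above the complex of the two partners. The harmonic free energy comes to a 25.3 kcal/mol barrier at ωB97M-V/def2-TZVP//B3LYP-D3(BJ)/def2-SVP in the gas phase, in free energy (harmonic, 1 atm), above the complex of the two partners. The treatment of low modes brings a 24.1 kcal/mol barrier at ωB97M-V/def2-TZVP//B3LYP-D3(BJ)/def2-SVP in the gas phase, in free energy (low modes after Grimme, 1 atm), above the complex of the two partners. Under the other standard state the harmonic treatment has a 25.3 kcal/mol barrier at ωB97M-V/def2-TZVP//B3LYP-D3(BJ)/def2-SVP in the gas phase, in free energy (harmonic, 1 M), above the complex of the two partners. The treatment of low modes there has a 24.1 kcal/mol barrier at ωB97M-V/def2-TZVP//B3LYP-D3(BJ)/def2-SVP in the gas phase, in free energy (low modes after Grimme, 1 M), above the complex of the two partners.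

And the level of theory? The geometries stay as they were optimised, and only the energy method varies. With the saddle point and the minima on both sides kept as optimised at B3LYP-D3(BJ)/def2-SVP, the barrier in electronic energy above the complex of the two partners in the gas phase comes to 20.9 kcal/mol at B3LYP-D3(BJ)/def2-SVP, 19.6 kcal/mol at B3LYP-D3(BJ)/6-31G(d), 20.4 kcal/mol at PBE0-D3(BJ)/def2-TZVP, 24.8 kcal/mol at ωB97X-D/def2-TZVP and 22.3 kcal/mol at ωB97M-V/def2-TZVP. Shift by shift, set against B3LYP-D3(BJ)/def2-SVP, B3LYP-D3(BJ)/6-31G(d)//B3LYP-D3(BJ)/def2-SVP lowers the barrier, counted from the complex of the two partners, by 1.3 kcal/mol; both barriers are in electronic energy in the gas phase. Next, set against B3LYP-D3(BJ)/def2-SVP, PBE0-D3(BJ)/def2-TZVP//B3LYP-D3(BJ)/def2-SVP moves the barrier, counted from the complex of the two partners, by 0.5 kcal/mol: the two values count as about the same; both barriers are in electronic energy in the gas phase. Finally, set against B3LYP-D3(BJ)/def2-SVP, ωB97X-D/def2-TZVP//B3LYP-D3(BJ)/def2-SVP raises the barrier, counted from the complex of the two partners, by 3.9 kcal/mol; both barriers are in electronic energy in the gas phase.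

Where does the step lead? The step ends with a -41.9 kcal/mol reaction energy at B3LYP-D3(BJ)/def2-SVP in the gas phase, in electronic energy, between the minima at the two ends of the path. The ring product stands at a -46.5 kcal/mol reaction energy at ωB97M-V/def2-TZVP//B3LYP-D3(BJ)/def2-SVP in the gas phase, in electronic energy, between the minima at the two ends of the path. The blind forecast of -50.0 kcal/mol for the reaction energy in electronic energy between the minima at the two ends of the path at ωB97M-V/def2-TZVP//B3LYP-D3(BJ)/def2-SVP in the gas phase was 3.5 kcal/mol too low.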